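The reactant `C=[C:6](C)[N:7](N)[CH2:5][CH:1]=[O:2]` carries its reacting atoms in a short chain. N7 is bonded to an amino group, to the methylene carbon C5 and to C6, the inner carbon of an isopropenyl group that also bears a methyl group and a terminal methylene. C5 is bonded in turn to the aldehyde carbon C1, which holds H1 and O2. The products are `[O+:2]#[C-:1]`, `N[N:7]=[CH2:5]` and `C=[CH:6]C`. Setting the two sides next to each other, C6-H1 forms, while C1-H1 breaks, N7-C6 breaks and C5-C1 breaks. In the drawn structures C5-N7 rises to a double bond and C1-O2 rises to a triple bond. The atoms H1, C1, C5, N7 and C6 make up a ring of five at the transition state.

From the structures alone, the forecaster reasoned that the lone pair on N7 would push toward C5 and so help the heavy atoms to give way. It thought that the methyl group should support developing character at C6, so that N7-C6 would be stretched strongly while C1-H1 would be only moderately extended. The forecaster concluded that N7-C6 would be further along than C1-H1. On the energy, the forecaster argued that cleaving three bonds at once in a five-membered array should be costly, and that the small ring should hamper the angle of hydrogen transfer.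

Bond orders (Wiberg, IAO basis) and IAO charges are ours, at B3LYP-D3(BJ)/def2-SVP on the geometries of the RGD1 data set. The saddle point and the energies are that set's own: electronic energies at B3LYP-D3/TZVP in the gas phase, each side as the set optimised it, each molecule on its own. The set assigned the saddle point to this reaction with a trained classifier, and it reports no path followed from it at a DFT level.

What does the ring look like at the saddle point? The calculation gives C6-H1 at 1.27 Å and C1-H1 at 1.46 Å and N7-C6 at 2.00 Å and C5-C1 at 1.69 Å at the transition state. On the hydrogen between its two carbons: C6-H1 at the transition state, 1.27 Å, is shorter than C1-H1, 1.46 Å. On the breaking bond to hydrogen: the blind forecast of 1.32 Å for C1-H1 at the transition state is 0.14 Å shorter than the calculated value and counts as a hit. On the carbon-nitrogen bond: the forecast of 1.95 Å for N7-C6 is 0.05 Å shorter than the calculated value and counts as a hit.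

How far has each bond come? On the shares of change: C1-H1 has made 58% of its change in bond order, and N7-C6 has made 57% of its change in bond order. On these two bonds set side by side: the blind forecast that N7-C6 would be further along than C1-H1 at the transition state does not hold: at the transition state, C1-H1 and N7-C6 are about equally far along. The forming bond belongs with them: C6-H1, C1-H1 and N7-C6 are about equally far along at the transition state. The carbon-carbon bond stands apart: C5-C1 has made 24% of its change in bond order at the transition state, and at the transition state, C5-C1 is less advanced than N7-C6. The bond orders show the same bond from another side: the bond order of C5-C1 at the transition state, 0.73, is larger than that of N7-C6, 0.46. For the whole set of bonds, on average the four forming and breaking bonds stand at 49% of their change in bond order at the transition state, and the transition state is central.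

How high is the saddle point? The calculation gives a barrier above the reactant that comes to 73.1 kcal/mol. On the barrier: the blind forecast of 42.0 kcal/mol for the barrier lies 31.1 kcal/mol under the calculated value. For the two sides, the calculation gives a 16.4 kcal/mol reaction energy. For the back reaction it gives a 56.7 kcal/mol reverse barrier above the separate products.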